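`C=[C:8]1[O:2][C:1](=O)[C@:9]1(C)c1ccco1`

Bonds to keep an eye on, by label: C9-C8, C1-O2, C9-C1 and O2-C8, all in this reaction: `C=[C:8]1[O:2][C:1](=O)[C@:9]1(C)c1ccco1>>C=[C:8]=[O:2].C[C:9](c1ccco1)=[C:1]=O`. The step drawn here, read from left to right, is a [2+2] cycloreversion of a 4-alkylidene beta-lactone to two ketenes.

Start with the reactant, `C=[C:8]1[O:2][C:1](=O)[C@:9]1(C)c1ccco1`. Its core is a four-membered ring, and going round it gives C8, O2, C1, C9 and back to C8. Now what each ring atom carries. C1 is the carbonyl carbon of the lactone: beyond its two ring bonds it has a doubly bonded oxygen outside the ring. O2 is the ring oxygen and has nothing beyond its bonds to C1 and C8. C8 is the alkylidene carbon: beyond its bonds to O2 and C9 it has a methylene end, attached by a double bond outside the ring. C9 is the quaternary carbon: beyond C1 and C8 it has a methyl group and a furan ring, attached through the furan carbon next to the furan oxygen. That makes four different groups on C9, and the drawing gives C9 a defined configuration. None of the four ring atoms bears a hydrogen.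

Note for later: C9-C8 breaks and C1-O2 breaks. These two ring bonds share no atom. The other two ring bonds stay: C9-C1 rises to a double bond, and O2-C8 rises to a double bond. No bond forms between atoms that were apart in the reactant. The furan ring and the methyl group keep all their own bonds.

What is new on the right: `C=[C:8]=[O:2]` is the unsubstituted ketene, with C8 now double-bonded to both O2 and its methylene end. The other ketene, `C[C:9](=[C:1]=O)c1ccco1`, has C9 double-bonded to C1, and C9 now bears three groups and is no stereocentre.

Counted from the reactant at its lowest located minimum; in this class one molecule passes through the saddle point; all at B3LYP-D3(BJ)/def2-SVP in the gas phase, the geometries and harmonic frequencies too. The energy that vibrations keep at absolute zero, the zero-point energy, differs between starting point and saddle point: that difference is added. In electronic energy 47.4 kcal/mol, with zero-point energy 44.5 kcal/mol: this reaction's correction comes to -2.9 kcal/mol. 55 reactions counted for the class: a median correction of -2.8 kcal/mol, four in five between -3.1 kcal/mol and -2.6 kcal/mol. What to try on a further reaction of the class: take off 2.8 kcal/mol, allow a margin of 0.3 kcal/mol; at least four cases in five stayed inside that. Here: 47.4 kcal/mol less 2.8 kcal/mol leaves 44.6 kcal/mol, against 44.5 kcal/mol computed: 0.1 kcal/mol apart, inside the margin.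

How often such an estimate holds was counted on some computed cases of the class; for further cases it may hold less often.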